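`C=CC[N+:5](=[CH2:8])[O-:3].C[C:9](C(F)(F)F)=[CH2:1]`

The ring in which the bonds change holds five atoms at the saddle point, C8, N5, O3, C1 and C9, labelled in `C=CC[N+:5](=[CH2:8])[O-:3].C[C:9](C(F)(F)F)=[CH2:1]>>C=CC[N:5]1[CH2:8][C@@:9](C)(C(F)(F)F)[CH2:1][O:3]1`. Its shape at the transition state is exo, with methyl as the reference group.

As drawn, from left to right, this step is a 1,3-dipolar cycloaddition of a nitrone to an alkene.

What are the two molecules? The nitrone carries an allyl group on N5, and N5 bears the positive formal charge. N5 holds a double bond to the methylene carbon C8 and a single bond to O3, which bears the negative formal charge. In the alkene, C9 carries a methyl group and a trifluoromethyl group, and a double bond joins C9 to the methylene carbon C1.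

Which bonds change? Two bonds form: C8-C9 joins the carbon end of the nitrone to the substituted alkene carbon, and O3-C1 joins the oxygen end to the methylene carbon of the alkene. C8-N5 drops to a single bond, and C9-C1 drops to a single bond.

What is new in the product? The two new bonds close a ring. N5 and O3 are now neutral, and C9 is a quaternary stereocentre, bonded to C8 and C1 beside its methyl and trifluoromethyl groups.

The two barriers are taken from the separated molecules; one level serves throughout, B3LYP-D3(BJ)/def2-SVP in the gas phase, for geometries and harmonic frequencies too; in this class two molecules meet at the saddle point.

No vibration is ever at rest; what all of them keep at absolute zero is the zero-point energy, and its change enters the barrier.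

This step's barrier is 5.5 kcal/mol in electronic energy and 6.9 kcal/mol with zero-point energy: a correction of +1.4 kcal/mol.

Among 319 steps of this class the correction runs from +1.2 kcal/mol to +1.9 kcal/mol in four cases of five, with +1.6 kcal/mol as its median; the step told here lies inside that range.

Adding 1.6 kcal/mol to the electronic barrier of each of these steps gave the one with zero-point energy to within 0.4 kcal/mol in at least four cases in five: the margin to keep.

This step's own sum, 7.1 kcal/mol, misses the computed 6.9 kcal/mol by 0.2 kcal/mol: inside the margin.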